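`C1C[N+:3]([O-:2])=[CH:9]C1.C[C:6](C)=[CH:5]C(F)(F)F`

Which quantity changes along with the barrier when one group on the alkene partner of this cycloaddition is exchanged?

The position that varies is the group on C5, and the groups tried there are trifluoromethyl, nitro, trifluoromethoxy and difluoromethyl. For the trifluoromethyl member the reaction as drawn is `C1C[N+:3]([O-:2])=[CH:9]C1.C[C:6](C)=[CH:5]C(F)(F)F>>C[C:6]1(C)[C@H:9]2CCC[N:3]2[O:2][C@H:5]1C(F)(F)F`. The ring partner is the same throughout, `C1C[N+:3]([O-:2])=[CH:9]C1`, with O2 on N3 and N3 doubly bonded to C9. The alkene partner is `C[C:6](C)=[CH:5]C(F)(F)F` in the trifluoromethyl member, `C[C:6](C)=[CH:5][N+](=O)[O-]` in the nitro member, `C[C:6](C)=[CH:5]OC(F)(F)F` in the trifluoromethoxy member and `C[C:6](C)=[CH:5]C(F)F` in the difluoromethyl member. In each alkene C6 carries two methyl groups, and C5 carries one hydrogen and the varying group.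

Two bonds form in every member, C9-C6 and O2-C5, and a ring of five atoms closes: C9, C6, C5, O2 and N3. C9-N3 drops to a single bond, and C6-C5 drops to a single bond. The varying group is bonded directly to C5, the alkene carbon that takes up the new bond to O2. As drawn, the members fall into three kinds by the atom that joins the group to C5: carbon in the trifluoromethyl and difluoromethyl members, nitrogen in the nitro member, oxygen in the trifluoromethoxy member. The trifluoromethoxy group holds the same three-fluorine carbon as the trifluoromethyl group, with an oxygen placed between that carbon and C5.

How high are the barriers? Energies are given in electronic energy at ωB97M-V/def2-TZVP//B3LYP-D3(BJ)/def2-SVP in the gas phase and a barrier is counted from the separated molecules, unless something else is named. The nitro and trifluoromethyl members stand side by side here: the barrier in electronic energy above the separated molecules at ωB97M-V/def2-TZVP//B3LYP-D3(BJ)/def2-SVP in the gas phase for the nitro member, 13.5 kcal/mol, is lower than that for the trifluoromethyl member, 15.5 kcal/mol. The remaining two members make the second pair: the barrier in electronic energy above the separated molecules at ωB97M-V/def2-TZVP//B3LYP-D3(BJ)/def2-SVP in the gas phase for the trifluoromethoxy member, 16.4 kcal/mol, is higher than that for the difluoromethyl member, 14.5 kcal/mol. Across the four members the calculation spans a range of 2.9 kcal/mol between the lowest and the highest value of the barrier in electronic energy above the separated molecules at ωB97M-V/def2-TZVP//B3LYP-D3(BJ)/def2-SVP in the gas phase in the series.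

The reaction energy is the quantity to take up next. In rising order of the reaction energy in electronic energy between the separate, relaxed molecules of the two sides at ωB97M-V/def2-TZVP//B3LYP-D3(BJ)/def2-SVP in the gas phase: the trifluoromethoxy member, -37.9 kcal/mol; the nitro member, -34.0 kcal/mol; the difluoromethyl member, -31.3 kcal/mol; the trifluoromethyl member, -29.7 kcal/mol. Does the reaction energy go along with the barrier here? Among the four members, in two of the three pairs that differ in both, the lower barrier in electronic energy above the separated molecules at ωB97M-V/def2-TZVP//B3LYP-D3(BJ)/def2-SVP in the gas phase goes with the higher reaction energy between the separate, relaxed molecules of the two sides, in the other one with the lower: the two do not go one way together.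

Next comes the charge on C5, the atom that bears the varying group. By bond order is meant the Wiberg bond order in the IAO basis, by charge the IAO charge, at B3LYP-D3(BJ)/def2-SVP. In rising order of the charge on C5 at the transition state: the trifluoromethyl member, -0.14 e; the difluoromethyl member, -0.11 e; the nitro member, -0.05 e; the trifluoromethoxy member, 0.10 e. Does the charge on C5 go along with the barrier here? Among the four members, in two of the three pairs that differ in both, the lower barrier in electronic energy above the separated molecules at ωB97M-V/def2-TZVP//B3LYP-D3(BJ)/def2-SVP in the gas phase goes with the more negative charge on C5 at the transition state, in the other one with the more positive: the two do not go one way together.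

Now the new bonds at the saddle point. How long is O2-C5 there? Among the members joined through carbon, the optimised structures have O2-C5 at 2.02 Å at the transition state of the trifluoromethyl member and O2-C5 at 2.02 Å at the transition state of the difluoromethyl member. The members joined through other atoms have O2-C5 at 2.05 Å at the transition state of the nitro member and O2-C5 at 2.01 Å at the transition state of the trifluoromethoxy member.

How far has each new bond come in terms of bond order? The groups joined through carbon open the comparison. C9-C6 has covered 48% of the way to its product bond order at the transition state of the trifluoromethyl member, and O2-C5 has covered 42% of the way to its product bond order. C9-C6 has covered 46% of the way to its product bond order at the transition state of the difluoromethyl member, and O2-C5 has covered 41% of the way to its product bond order. With oxygen as the joining atom, C9-C6 has covered 42% of the way to its product bond order at the transition state of the trifluoromethoxy member, and O2-C5 has covered 37% of the way to its product bond order. With nitrogen as the joining atom, C9-C6 has covered 53% of the way to its product bond order at the transition state of the nitro member, and O2-C5 has covered 34% of the way to its product bond order. One member has a fact of its own on the two bonds: at the transition state of the nitro member, C9-C6 is further along than O2-C5 by a much wider margin than in the other members.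

Where does each transition state stand on the path? The transition state of the trifluoromethyl member is central, and the transition state of the difluoromethyl member is central. The transition state of the nitro member is central, and the transition state of the trifluoromethoxy member is early.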